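Two bonds have to break in `C[C:9]1=[C:7](C2CC2)[C:1](=O)[C:6](=[O:5])[N:8]1C>>C/[C:9]([C:7](C1CC1)=[C:1]=O)=[N:8]\C.[C-:6]#[O+:5]`: N8-C6 and C6-C1, and no new bond joins a fresh pair of atoms. The step drawn here, read from left to right, is a loss of carbon monoxide from a pyrrole-2,3-dione to an imidoylketene. The left side is a single molecule, `C[C:9]1=[C:7](C2CC2)[C:1](=O)[C:6](=[O:5])[N:8]1C`, a five-membered ring of one nitrogen and four carbons. In it N8 carries a methyl group and is bound to C6 and C9. C6 is a carbonyl carbon with O5 as its oxygen, and its ring neighbour C1 is a second carbonyl carbon. C9 carries a methyl group and stands in a double bond to C7, and C7 carries a cyclopropyl group and is bound to C1. The right side has two molecules. One is the open chain `C/[N:8]=[C:9](\C)[C:7](=[C:1]=O)C1CC1`, in which N8-C9 rises to a double bond, an imine with a methyl group at each end. In the same molecule C1-C7 rises to a double bond, which gives the ketene unit with C7 at one end and the oxygen of C1 at the other, and C7-C9 drops to a single bond. The other is `[C-:6]#[O+:5]`, made of C6 and O5 alone: a triple bond drawn with a formal negative charge on C6 and a formal positive charge on O5. Electronic energies in the gas phase are used throughout; reaction energies are differences between the separate, relaxed molecules of the two sides; both levels are run on one set of geometries, from B3LYP-D3(BJ)/def2-SVP. For this step the calculation gives a reaction energy of 45.1 kcal/mol at B3LYP-D3(BJ)/def2-SVP and of 35.3 kcal/mol at B3LYP-D3(BJ)/def2-TZVP; the shift is -9.8 kcal/mol. For this class (226 counted steps), the shift has a median of -9.1 kcal/mol, eight of ten from -9.6 kcal/mol to -8.5 kcal/mol; this step, one of those counted, lies under that span. On a further step of the class, the class's rule gives that step's reaction energy at B3LYP-D3(BJ)/def2-TZVP as the one at B3LYP-D3(BJ)/def2-SVP less 9.1 kcal/mol, allowing 0.6 kcal/mol, as far as that span reaches from the median; it is the shift's spread that the margin measures: how near either level comes to the true value is another matter. On this step: 45.1 kcal/mol less 9.1 kcal/mol gives 36.0 kcal/mol, against 35.3 kcal/mol at B3LYP-D3(BJ)/def2-TZVP; the difference, 0.7 kcal/mol, is outside the margin.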